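Bonds to make and break, read off the drawing: `CO[C:3](=[CH2:9])[CH2:5][O:6][CH-:8][c:4]1ccccc1>>CO[C:3]([CH2:9][C@H:8]([O-:6])[c:4]1ccccc1)=[CH2:5]`. C9-C8 forms and C5-O6 breaks. C3-C5 rises to a double bond, and C9-C3 drops to a single bond.

Reading the left side: C8 carries the formal negative charge and is bonded to O6 and, through C4, to the phenyl ring. C9 is the methylene end of the double bond, and C3 bears the methoxy group. On the right side the negative charge stands on O6, C8 is a stereocentre bearing O6, C4 and C9, and the double bond runs from C3 to C5. The step drawn here, read from left to right, is a [2,3]-Wittig rearrangement.

Open questions for myself: how high is the saddle point between these two ends, and which number do I mean when I write "the barrier"? There is one saddle point and several correct numbers, and each one needs its kind of energy and its zero attached.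

The level is ωB97M-V/def2-TZVP//B3LYP-D3(BJ)/def2-SVP in the gas phase and the energies are given in electronic energy, unless something else is named; a barrier is counted from the reactant at its lowest located minimum. The reference number for this step is a 13.3 kcal/mol barrier in electronic energy above the reactant at its lowest located minimum at ωB97M-V/def2-TZVP//B3LYP-D3(BJ)/def2-SVP in the gas phase.

Now through the kinds of energy, one change at a time. The first rung of the ladder is an 11.7 kcal/mol barrier in electronic energy with zero-point energy above the reactant at its lowest located minimum at ωB97M-V/def2-TZVP//B3LYP-D3(BJ)/def2-SVP in the gas phase. The second rung is an 11.8 kcal/mol barrier in enthalpy above the reactant at its lowest located minimum at ωB97M-V/def2-TZVP//B3LYP-D3(BJ)/def2-SVP in the gas phase. The third rung is an 11.2 kcal/mol barrier in free energy (harmonic, 1 atm) above the reactant at its lowest located minimum at ωB97M-V/def2-TZVP//B3LYP-D3(BJ)/def2-SVP in the gas phase.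

The free energy of activation is the difference in free energy between the transition state and the reactant.

The low vibrational modes get their own treatment on the next rung. Here the step has an 11.4 kcal/mol barrier in free energy (low modes after Grimme, 1 atm) above the reactant at its lowest located minimum at ωB97M-V/def2-TZVP//B3LYP-D3(BJ)/def2-SVP in the gas phase. The standard state is the final change. Its two versions are an 11.2 kcal/mol barrier in free energy (harmonic, 1 M) above the reactant at its lowest located minimum at ωB97M-V/def2-TZVP//B3LYP-D3(BJ)/def2-SVP in the gas phase and an 11.4 kcal/mol barrier in free energy (low modes after Grimme, 1 M) above the reactant at its lowest located minimum at ωB97M-V/def2-TZVP//B3LYP-D3(BJ)/def2-SVP in the gas phase.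

Now the other choice, the starting point of the count. Everything up to here starts from the reactant at its lowest located minimum. The path itself has a minimum at its reactant end, and that is a starting point of its own. Taken from there, the step has an 11.3 kcal/mol barrier in electronic energy above the minimum at the reactant end of the path at ωB97M-V/def2-TZVP//B3LYP-D3(BJ)/def2-SVP in the gas phase.

Where does the step lead? The path ends at `[CH2:5]=[C:3]([CH2:9][C@H:8]([O-:6])[c:4]1ccccc1)OC`, with C9-C8 in place and the negative charge on O6. I keep two numbers for the two ends. One is a reaction energy of -22.3 kcal/mol in electronic energy between the minima at the two ends of the path at B3LYP-D3(BJ)/def2-SVP in the gas phase. The other is a reaction energy of -26.4 kcal/mol in electronic energy between the minima at the two ends of the path at ωB97M-V/def2-TZVP//B3LYP-D3(BJ)/def2-SVP in the gas phase.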